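Question: for `O=[S@@:9]1[O:8][CH2:5][CH:6]=[CH:4][C@@H:7]1c1ccoc1` and its stereoisomers, what barriers do the four paths to sulfur dioxide and a diene have, and what goes along with them?

Answer: the drawn ring has six members: S9, O8, C5, C6, C4 and C7. C7 bears the furyl group and is joined to S9. S9 carries a doubly bonded oxygen beside O8 in the ring. C5 is a methylene end joined to O8, and C4-C6 is the drawn double bond.

The step as drawn is `O=[S@@:9]1[O:8][CH2:5][CH:6]=[CH:4][C@@H:7]1c1ccoc1>>O=[S:9]=[O:8].c1cc(/[CH:7]=[CH:4]/[CH:6]=[CH2:5])co1`. C7-S9 breaks and C5-O8 breaks. C7-C4 rises to a double bond, C6-C5 rises to a double bond, O8-S9 rises to a double bond, and C4-C6 drops to a single bond.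

All four paths change these same bonds, and they differ by name. Each transition state has a ring of six reacting atoms. The endo E-alkene path and the exo Z-alkene path start from `O=[S@@]1OCC=C[C@@H]1c1ccoc1`, the endo Z-alkene path from `O=[S@]1OCC=C[C@@H]1c1ccoc1` and the exo E-alkene path from `O=[S@@]1OCC=C[C@H]1c1ccoc1`. The last two drawings are mirror images, and either enantiomer can take either of those two paths. The E-alkene paths end in `C=C/C=C/c1ccoc1` and the Z-alkene paths in `C=C/C=C\c1ccoc1`, each beside `O=S=O`.

The forecaster argued that the Z-alkene paths would force the furyl group on C7 to swing inward toward C6. It reasoned that this motion would lead toward a less stable, twisted diene. On the E-alkene paths the furyl group would rotate outward and stay conjugated with the forming diene. The forecaster thought that overlap of the lone pairs on the doubly bonded oxygen with the developing pi system would favour endo over exo for either alkene geometry. The forecaster judged that the alkene geometry would outweigh the endo-exo effect. The forecaster expected that the barriers would rise from the endo E-alkene path through the exo E-alkene path and the endo Z-alkene path to the exo Z-alkene path.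

What follows is electronic energy at ωB97M-V/def2-TZVP on geometries from B3LYP-D3(BJ)/def2-SVP in the gas phase wherever nothing else is named, with each barrier counted from the reactant at its lowest located minimum. The blind forecast that the barriers would rise in the order the endo E-alkene path, the exo E-alkene path, the endo Z-alkene path and the exo Z-alkene path holds: in rising order of the barrier in electronic energy above the reactant at its lowest located minimum at ωB97M-V/def2-TZVP//B3LYP-D3(BJ)/def2-SVP in the gas phase: the endo E-alkene path, 24.2 kcal/mol; the exo E-alkene path, 25.4 kcal/mol; the endo Z-alkene path, 28.4 kcal/mol; the exo Z-alkene path, 30.7 kcal/mol.

Each path now needs following to its saddle point. The optimised structures have the two breaking bonds at 2.37 Å for C7-S9 and 1.89 Å for C5-O8 at the transition state of the endo E-alkene path and at 2.58 Å for C7-S9 and 1.87 Å for C5-O8 at the transition state of the exo Z-alkene path. Next come 2.39 Å for C7-S9 and 1.91 Å for C5-O8 at the transition state of the endo Z-alkene path and 2.44 Å for C7-S9 and 1.86 Å for C5-O8 at the transition state of the exo E-alkene path. The transition state is central in all four paths.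

Bond orders are Wiberg bond orders in the IAO basis, at B3LYP-D3(BJ)/def2-SVP. In these terms, on average the two breaking bonds stand at 55% of their change in bond order at the transition state of the endo E-alkene path, and on average the two breaking bonds stand at 57% of their change in bond order at the transition state of the exo Z-alkene path. Likewise, on average the two breaking bonds stand at 57% of their change in bond order at the transition state of the endo Z-alkene path, and on average the two breaking bonds stand at 54% of their change in bond order at the transition state of the exo E-alkene path. The same structures show a synchronicity of 0.94 at the transition state of the endo E-alkene path and a synchronicity of 0.86 at the transition state of the exo Z-alkene path, then a synchronicity of 0.95 at the transition state of the endo Z-alkene path and a synchronicity of 0.89 at the transition state of the exo E-alkene path.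

Now the two E-alkene paths side by side. The endo E-alkene path is favoured over the exo E-alkene path, of the paths computed, and the barrier in electronic energy above the reactant at its lowest located minimum at ωB97M-V/def2-TZVP//B3LYP-D3(BJ)/def2-SVP in the gas phase of the endo E-alkene path lies 1.2 kcal/mol below that of the exo E-alkene path. That verdict stands at ωB97M-V/def2-TZVP, and the two levels tried divide on it. For comparison there is a barrier on the exo E-alkene path of 17.6 kcal/mol in electronic energy above the reactant at its lowest located minimum at B3LYP-D3(BJ)/def2-SVP in the gas phase. Beside it stands a barrier on the endo E-alkene path of 18.7 kcal/mol in electronic energy above the reactant at its lowest located minimum at B3LYP-D3(BJ)/def2-SVP in the gas phase.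

The next question is the C7-S9 distance across the four saddle points. In rising order of the length of C7-S9 at the transition state: the endo E-alkene path, 2.37 Å, and the endo Z-alkene path, 2.39 Å, about the same; the exo E-alkene path, 2.44 Å; the exo Z-alkene path, 2.58 Å. Does the C7-S9 distance go along with the barrier here?

Among the four paths, in four of the five pairs that differ in both, the lower barrier in electronic energy above the reactant at its lowest located minimum at ωB97M-V/def2-TZVP//B3LYP-D3(BJ)/def2-SVP in the gas phase goes with the shorter C7-S9 distance at the transition state, in the other one with the longer; in one further pair the barrier differs though that distance does not.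

Now the reaction energies. In rising order of the reaction energy in electronic energy between the separate, relaxed molecules of the two sides at ωB97M-V/def2-TZVP//B3LYP-D3(BJ)/def2-SVP in the gas phase: the endo E-alkene path, 5.1 kcal/mol, and the exo E-alkene path, 5.4 kcal/mol, about the same; the exo Z-alkene path, 7.9 kcal/mol, and the endo Z-alkene path, 8.2 kcal/mol, about the same. Does the reaction energy go along with the barrier here?

Among the four paths, in every pair that differs in both, the lower barrier in electronic energy above the reactant at its lowest located minimum at ωB97M-V/def2-TZVP//B3LYP-D3(BJ)/def2-SVP in the gas phase goes with the lower reaction energy between the separate, relaxed molecules of the two sides; in two further pairs the barrier differs though the reaction energy does not.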